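The first thing the forecaster would look at on seeing these structures is the nitro group on the alkene and what it should do to the two alkene carbons. The step as drawn, so that I have it in front of me later: `Fc1cccc([N:6]=[N+:4]=[N-:2])c1.C[C:3](C)=[CH:9][N+](=O)[O-]>>C[C:3]1(C)[N:6](c2cccc(F)c2)[N:4]=[N:2][C@H:9]1[N+](=O)[O-]`.

The step drawn here, read from left to right, is a 1,3-dipolar cycloaddition of an azide to an alkene.

Partner A is `[N-:2]=[N+:4]=[N:6]c1cccc(F)c1`, which bears N2, N4 and N6, and partner B is `C[C:3](C)=[CH:9][N+](=O)[O-]`, which bears C3 and C9.

Reading the labels off the drawing: N2 is the terminal nitrogen of the azide, N4 is the middle one, and N6 is the one bonded to the fluorinated ring. C3 bears the two methyl groups, and C9 bears the nitro group and one hydrogen. Two new bonds form, N6-C3 and N2-C9, and both C3-C9 and N4-N6 drop to single bonds. The ring of the product has five atoms.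

Now the forecast, told from the structures alone. The forecaster reasoned that the nitro group would draw density away from C9, and so mistook that carbon for the electrophilic end, which in a nitroalkene is the far carbon, here C3. It also mistook N2 for the nucleophilic end, which in an azide is the substituted nitrogen, here N6, and so reasoned that N2-C9 should be the short new bond at the transition state. On that view, N6-C3 was expected to trail, since N6 should be a weak nucleophile next to its aryl ring and C3 should be hard to reach past two methyl groups. The forecaster concluded that the step would be strongly asynchronous, with a clearly longer N6-C3 at the saddle point. The same two methyl groups should push the barrier toward the top of the range the forecaster assumed for aryl azides on activated alkenes. Both new bonds should still be distant from their final lengths at the saddle point. The forecaster judged that the alkene would have pyramidalised only in part, and it concluded that the transition state would be central.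

Now the calculation, one item at a time. What does the path look like overall? The path runs in one stage, and along the path N2-C9 and N6-C3 change together.

Next, the geometry of the saddle point, starting from the nitro-bearing carbon. The optimised structure has an N2-C9 distance of 2.11 Å at the transition state, and the bond ends up with an N2-C9 distance of 1.46 Å at the product end of the path. The blind forecast of 2.10 Å for N2-C9 at the transition state proved 0.01 Å too short, which counts as a hit.

The carbon with the two methyl groups comes next. Here the optimised structure has an N6-C3 distance of 2.11 Å, and the bond ends up with an N6-C3 distance of 1.49 Å at the product end of the path. The blind forecast of 2.50 Å for N6-C3 at the transition state proved 0.39 Å too long. N6-C3 at the transition state, 2.11 Å, and N2-C9, 2.11 Å, are about the same.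

How far have the bonds come in electronic terms? The bond orders are of Wiberg's kind, in the IAO basis and the charges are IAO charges, at B3LYP-D3(BJ)/def2-SVP. The saddle point carries a bond order of 0.34 for N6-C3 at the transition state and a bond order of 0.37 for N2-C9. Of the bonds already present in the partners, the computed structure has a bond order of 1.40 for C3-C9 and a bond order of 2.12 for N2-N4. N6-C3 and N2-C9 are about equally far along at the transition state. On average the two forming bonds stand at 37% of their change in bond order at the transition state, with a synchronicity of 0.99 at the transition state. The blind forecast that the transition state would be central does not hold: the saddle point is early.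

Now the energies, and what the climb is made of. Unless something else is named, barriers are counted from the complex of the two partners and given in electronic energy, in the gas phase, at ωB97X-D/def2-TZVP//B3LYP-D3(BJ)/def2-SVP.

A first figure for the climb: the calculation has a 23.6 kcal/mol barrier at B3LYP-D3(BJ)/def2-SVP in the gas phase, in electronic energy, above the complex of the two partners.

Pulling the saddle point apart into its two partners gives a first breakdown: the 23.5 kcal/mol of electronic energy to distort partner A, the 12.1 kcal/mol of electronic energy to distort partner B and the electronic interaction energy of -22.1 kcal/mol between them add up to the barrier of 13.5 kcal/mol in electronic energy above the separated molecules at B3LYP-D3(BJ)/def2-SVP in the gas phase. The depth of the complex is no sharp number here: in a double-zeta basis close partners borrow each other's basis functions, and that lowers both the complex and the transition state by a few kcal/mol against the separated molecules. The electronic distortion energy of partner A at B3LYP-D3(BJ)/def2-SVP in the gas phase, 23.5 kcal/mol, is larger than that of partner B, 12.1 kcal/mol. Between the frontier orbitals of the two partners, the gap from the HOMO of partner A to the LUMO of partner B at B3LYP-D3(BJ)/def2-SVP, 4.3 eV, is smaller than the gap from the HOMO of partner B to the LUMO of partner A at B3LYP-D3(BJ)/def2-SVP, 6.5 eV.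

What does the surrounding medium do? Going over to acetonitrile, the barrier, counted from the separated molecules, rises by 1.7 kcal/mol on the way from the gas phase into a conductor-like polarizable continuum model of acetonitrile, at B3LYP-D3(BJ)/def2-SVP, in electronic energy. For toluene, the barrier, counted from the separated molecules, moves by 1.0 kcal/mol on the way from the gas phase into a conductor-like polarizable continuum model of toluene, at B3LYP-D3(BJ)/def2-SVP, in electronic energy: the two values count as about the same.

Across the whole step, from one end of the path to the other, the calculation has a -15.4 kcal/mol reaction energy at ωB97X-D/def2-TZVP//B3LYP-D3(BJ)/def2-SVP in the gas phase, in electronic energy, between the minima at the two ends of the path.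

Last, the climb above the complex once more. The calculation arrives at a 28.9 kcal/mol barrier at ωB97X-D/def2-TZVP//B3LYP-D3(BJ)/def2-SVP in the gas phase, in electronic energy, above the complex of the two partners. The blind forecast of 20.0 kcal/mol for the barrier in electronic energy above the complex of the two partners at ωB97X-D/def2-TZVP//B3LYP-D3(BJ)/def2-SVP in the gas phase proved 8.9 kcal/mol too low.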